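Nothing is taken on trust here, and the drawing comes before any number: `C[Si:5]Cl.CC(C)(C)[SiH3:3]>>CC(C)(C)[SiH2:3][Si@H:5](C)Cl`. On the left Si5 carries a methyl group and a chlorine atom, those two and nothing else. Si3 carries a tert-butyl group and three hydrogens, and H3 is one of the three. On the right Si5 carries four different groups: the methyl group, the chlorine atom, the former H3 and Si3. Si3 still has its tert-butyl group and two hydrogens. Count the changes: Si5-Si3 forms, Si5-H3 forms, Si3-H3 breaks. Count the bonds on each silicon as well: Si5 goes from two drawn bonds to four, and Si3 has four on both sides. The tert-butyl group, the methyl group and the chlorine atom take part in none of these three changes, as drawn.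

The step drawn here, read from left to right, is an insertion of a silylene into the Si-H bond of a hydrosilane. The silylene in this step bears a chlorine atom on its silicon.

The drawing gives the two ends of the step and leaves the way between them open: how high it goes, and where its transition state lies. Claims on either need stated terms. For energies, what follows is electronic energy at B3LYP-D3(BJ)/def2-SVP in the gas phase, with each barrier counted from the complex of the two partners, wherever nothing else is named. For bonds, the bond orders are of Wiberg's kind, in the IAO basis.

The atoms to check are Si5, Si3 and H3. What separates them on the way up, and at what energy? The point at 25% of the stretch of the path in which the bonds change has an electronic energy at B3LYP-D3(BJ)/def2-SVP in the gas phase of 6.6 kcal/mol above the complex of the two partners, with 2.66 Å for Si5-Si3 (bond order 0.32), 1.86 Å for Si5-H3 (0.32), 1.56 Å for Si3-H3 (0.63).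

Where, then, is the transition state? The transition state comes at 52% of the stretch of the path in which the bonds change. A place on the path is one claim and a height is another: how high is the barrier? The calculation gives a 9.2 kcal/mol barrier at B3LYP-D3(BJ)/def2-SVP in the gas phase, in electronic energy, above the complex of the two partners. Beside it stands a 6.6 kcal/mol barrier at ωB97M-V/def2-TZVP//B3LYP-D3(BJ)/def2-SVP in the gas phase, in electronic energy, above the complex of the two partners.

Back to the atoms: what are Si5-Si3, Si5-H3 and Si3-H3 at the transition state itself? The point at 52% of the stretch of the path in which the bonds change has an electronic energy at B3LYP-D3(BJ)/def2-SVP in the gas phase of 9.2 kcal/mol above the complex of the two partners, with 2.44 Å for Si5-Si3 (bond order 0.59), 1.73 Å for Si5-H3 (0.53), 1.69 Å for Si3-H3 (0.41). And how far have the bonds come at that transition state? Judged by how far the bond changes have come at the transition state, 48% on average (under 40% early, over 60% late), the transition state is central; the per cent of the stretch says where it lies on the way, which is another measure. Along the path the bonds change in one stage.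

Si3-H3 is the bond that breaks: how much of it is left beyond the transition state? The point at 75% of the stretch of the path in which the bonds change has an electronic energy at B3LYP-D3(BJ)/def2-SVP in the gas phase of 5.4 kcal/mol above the complex of the two partners, with 2.34 Å for Si5-Si3 (bond order 0.83), 1.59 Å for Si5-H3 (0.76), 2.00 Å for Si3-H3 (0.16).

The path goes on beyond the point at 75% of that stretch: the energy there is still 43.3 kcal/mol above the minimum at the product end of the path. The whole step has a reaction energy of -37.9 kcal/mol at B3LYP-D3(BJ)/def2-SVP in the gas phase, in electronic energy, between the minima at the two ends of the path.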